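What can be read off the drawings before any number is trusted? The dipole `CC(=O)[C:4]#[N+:9][O-:1]` carries an acetyl group on C4, which is joined to N9, and N9 bears the terminal oxygen O1 with its formal negative charge. The alkyne `[CH:2]#[C:5]OC` carries a methoxy group on C5, while C2 has only a hydrogen. In the product `CO[c:5]1[cH:2][c:4](C(C)=O)[n:9][o:1]1` a ring of five atoms has closed. C4-C2 forms and O1-C5 forms in the same step.

How high should the climb be? The forecaster reasoned that the acetyl group would pull electron density out of the dipole and bring its empty orbital down. It reasoned that the methoxy group would push the filled orbital of the alkyne up and weight it toward the unsubstituted carbon. Such a pairing should give an easier climb than that of the unsubstituted partners. For the reaction energy, the forecaster argued that two pi bonds would be exchanged for two sigma bonds inside a specially stabilised heterocycle, so that a great release of energy was expected.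

Before any energy, the convention has to be known: what follows is electronic energy at ωB97M-V/def2-TZVP on geometries from B3LYP-D3(BJ)/def2-SVP in the gas phase wherever nothing else is named, with each barrier counted from the separated molecules. On these terms the saddle point stands at a barrier in electronic energy above the separated molecules at ωB97M-V/def2-TZVP//B3LYP-D3(BJ)/def2-SVP in the gas phase that comes to 8.6 kcal/mol. As to that height, the blind forecast of 9.0 kcal/mol for the barrier in electronic energy above the separated molecules at ωB97M-V/def2-TZVP//B3LYP-D3(BJ)/def2-SVP in the gas phase came out 0.4 kcal/mol too high, which counts as a hit. The blind forecast of -66.0 kcal/mol for the reaction energy in electronic energy between the separate, relaxed molecules of the two sides at ωB97M-V/def2-TZVP//B3LYP-D3(BJ)/def2-SVP in the gas phase came out 33.2 kcal/mol too high.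

Which other quantities go by the same name? With vibrations included, going from electronic energy to electronic energy with zero-point energy at B3LYP-D3(BJ)/def2-SVP in the gas phase moves the barrier, counted from the separated molecules, by 0.6 kcal/mol, which counts as about the same. The enthalpy of activation is the difference in heat content between the saddle point and the starting molecules, thermal terms included. For this step, going from electronic energy to enthalpy at B3LYP-D3(BJ)/def2-SVP in the gas phase moves the barrier, counted from the separated molecules, by 0.2 kcal/mol, which counts as about the same. What does the free energy do? Here going from electronic energy to free energy (harmonic, 1 atm) at B3LYP-D3(BJ)/def2-SVP in the gas phase raises the barrier, counted from the separated molecules, by 12.8 kcal/mol. With the low modes treated separately, the calculation has a barrier in free energy (low modes after Grimme, 1 atm) above the separated molecules at ωB97M-V/def2-TZVP//B3LYP-D3(BJ)/def2-SVP in the gas phase that comes to 21.8 kcal/mol. With the other standard state it has a barrier in free energy (low modes after Grimme, 1 M) above the separated molecules at ωB97M-V/def2-TZVP//B3LYP-D3(BJ)/def2-SVP in the gas phase that comes to 19.9 kcal/mol.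

How far does the number depend on the level, geometries unchanged? Side by side, the barrier in electronic energy above the separated molecules in the gas phase, always with the saddle point and the minima on both sides as optimised at B3LYP-D3(BJ)/def2-SVP, comes to 1.0 kcal/mol at B3LYP-D3(BJ)/def2-SVP, 3.9 kcal/mol at B3LYP-D3(BJ)/def2-TZVP, 5.6 kcal/mol at M06-2X/6-31G(d), 9.1 kcal/mol at ωB97X-D/def2-TZVP and 8.6 kcal/mol at ωB97M-V/def2-TZVP. And the medium? For one solvent, going from the gas phase to the SMD (solvation model based on density) continuum model of toluene at B3LYP-D3(BJ)/def2-SVP, in electronic energy, raises the barrier, counted from the separated molecules, by 2.1 kcal/mol. For the other, going from the gas phase to the SMD (solvation model based on density) continuum model of acetonitrile at B3LYP-D3(BJ)/def2-SVP, in electronic energy, raises the barrier, counted from the separated molecules, by 3.3 kcal/mol.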